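Which groups sit on the reacting atoms? In `O=[C:5]=[CH:3]F`, C3 bears a fluorine and a hydrogen and is doubly bonded to C5, and C5 carries a doubly bonded oxygen as well. In `C1COC([CH:9]=[O:6])O1`, C9 is an aldehyde carbon: it bears a hydrogen, is doubly bonded to O6, and holds a ring substituent. That substituent is a five-membered ring of two oxygen atoms, two methylene carbons and the carbon of attachment, which stands between the two oxygens.

What stands on the other side? It is `O=[C:5]1[C@@H:3](F)[C@H:9](C2OCCO2)[O:6]1`, one molecule with a four-membered ring.

As drawn, from left to right, this step is a [2+2] cycloaddition of a ketene with a carbonyl compound to a beta-lactone.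

Which bonds are new? C3-C9 forms, joining the fluorine-bearing carbon to the former aldehyde carbon, and C5-O6 forms, joining the former ketene centre to the former aldehyde oxygen.

Which bonds are gone? Double bonds are gone: C3-C5 drops to a single bond, and C9-O6 drops to a single bond.

What sits at the reacting atoms in the product? C5 is now a lactone carbonyl carbon, and O6 is the ring oxygen between C5 and C9. C3 and C9 are stereocentres, each bearing a hydrogen and each drawn with a defined configuration.

A reaction energy is the difference between the separate, relaxed molecules of the two sides; one set of geometries, optimised at B3LYP-D3(BJ)/def2-SVP, serves both levels; all energies are electronic energies in the gas phase.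

This step's reaction energy reads -49.3 kcal/mol at M06-2X/def2-TZVP and -50.4 kcal/mol at ωB97M-V/def2-TZVP; that is a shift of -1.1 kcal/mol.

Among the 383 steps counted for this class, the shift has its median at -1.7 kcal/mol; -2.2 kcal/mol to -1.2 kcal/mol holds eight of ten; this step, one of those counted, lies over that span.

As to a further step of the class, the estimate of the reaction energy at ωB97M-V/def2-TZVP is the value at M06-2X/def2-TZVP less 1.7 kcal/mol; 0.5 kcal/mol is the margin, that span's farthest reach from its median; such a margin covers the move from one level to the other and says nothing of the error left at the second.

On this step: -49.3 kcal/mol less 1.7 kcal/mol gives -51.0 kcal/mol, where ωB97M-V/def2-TZVP gives -50.4 kcal/mol, 0.6 kcal/mol away, outside the margin.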